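Two bonds have to be made in `COC(=O)[CH:3]=[N+:9]=[N-:1].C/[N:6]=[CH:5]/CC(F)(F)F>>COC(=O)[C@H:3]1[N:9]=[N:1][N:6](C)[C@@H:5]1CC(F)(F)F`: C3-C5 and N1-N6. No bond has to break outright, yet C3-N9 and C5-N6 each drop to a single bond. On the drawing, C3 carries the ester group and C5 carries the trifluoroethyl side chain, while N6 keeps its methyl group. In the product, C3, N9, N1, N6 and C5 stand in one five-membered ring, and the plus and minus charges on N9 and N1 are gone. As drawn, from left to right, this step is a 1,3-dipolar cycloaddition of a diazo compound to an imine.

Anyone planning this step wants one number from it: the barrier. But a barrier above what? And how much does that number move when the method behind it changes?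

One note on the bookkeeping: what follows is electronic energy at ωB97M-V/def2-TZVP on geometries from B3LYP-D3(BJ)/def2-SVP in the gas phase wherever nothing else is named, with each barrier counted from the separated molecules. At the transition state the reacting atoms form a ring of five atoms, and the carbonyl group on C3 is s-trans. Reaching that saddle point takes a barrier in electronic energy above the separated molecules at ωB97M-V/def2-TZVP//B3LYP-D3(BJ)/def2-SVP in the gas phase that comes to 23.4 kcal/mol.

The two partners can also sit side by side as a complex, and that minimum forms the reactant end of the path. It is a starting point of its own. Seen from that complex, the same saddle point carries a barrier in electronic energy above the complex of the two partners at ωB97M-V/def2-TZVP//B3LYP-D3(BJ)/def2-SVP in the gas phase that comes to 29.6 kcal/mol. How far apart do the two zeros lie at the level of the geometries? Counted from the complex of the two partners the barrier in electronic energy at B3LYP-D3(BJ)/def2-SVP in the gas phase is 8.7 kcal/mol higher than counted from the separated molecules. The depth of the complex is no sharp number here: in a double-zeta basis close partners borrow each other's basis functions, and that lowers both the complex and the transition state by a few kcal/mol against the separated molecules.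

Now leave the structures alone and change only the method that prices them. How far does the barrier move from one method to the next? With the saddle point and the minima on both sides kept as optimised at B3LYP-D3(BJ)/def2-SVP, the barrier in electronic energy above the separated molecules in the gas phase comes to 19.8 kcal/mol at B3LYP-D3(BJ)/def2-SVP, 23.4 kcal/mol at B3LYP-D3(BJ)/def2-TZVP, 23.3 kcal/mol at M06-2X/6-311+G(d,p), 25.9 kcal/mol at ωB97X-D/def2-TZVP and 23.4 kcal/mol at ωB97M-V/def2-TZVP. Each of these can also be read as a shift against the level that produced the geometries. Taking them in turn, in electronic energy in the gas phase, the change from B3LYP-D3(BJ)/def2-SVP to B3LYP-D3(BJ)/def2-TZVP//B3LYP-D3(BJ)/def2-SVP raises the barrier, counted from the separated molecules, by 3.6 kcal/mol. Next, in electronic energy in the gas phase, the change from B3LYP-D3(BJ)/def2-SVP to M06-2X/6-311+G(d,p)//B3LYP-D3(BJ)/def2-SVP raises the barrier, counted from the separated molecules, by 3.5 kcal/mol. Then, in electronic energy in the gas phase, the change from B3LYP-D3(BJ)/def2-SVP to ωB97X-D/def2-TZVP//B3LYP-D3(BJ)/def2-SVP raises the barrier, counted from the separated molecules, by 6.1 kcal/mol.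

That leaves the far end of the path, with the ring closed. Where does the step lead? The step has a -10.1 kcal/mol reaction energy in electronic energy between the minima at the two ends of the path at B3LYP-D3(BJ)/def2-SVP in the gas phase. The step also has a -14.2 kcal/mol reaction energy in electronic energy between the minima at the two ends of the path at ωB97M-V/def2-TZVP//B3LYP-D3(BJ)/def2-SVP in the gas phase.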